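Student: When the chloro nitrile oxide adds to the vinyl ketone, how does the ring close along the path, and where does the energy top out?

Tutor: Let us begin with what the drawings show. The one partner is `Cl[C:8]#[N+:1][O-:6]`. It is a chain of three reacting atoms: C8, which carries the chlorine, then N1 with a formal positive charge, then O6 with a formal negative charge. The other partner is `CC(C)(C)C(=O)[CH:7]=[CH2:9]`. Its alkene has a methylene end, C9, and an inner carbon, C7, which carries one hydrogen and is bonded to the carbonyl carbon; behind the carbonyl group sits a tert-butyl group. The product is `CC(C)(C)C(=O)[C@@H:7]1[O:6][N:1]=[C:8](Cl)[CH2:9]1`, a ring of five atoms in which C7 holds O6 and C9 holds C8.

Comparing the two sides tells us which bonds are involved. C8-C9 forms, joining the chlorinated carbon to the methylene end. O6-C7 forms, joining the oxygen to the carbon next to the ketone. Inside the partners, C8-N1 drops to a double bond, and C9-C7 drops to a single bond. At the saddle point the reacting atoms form a ring of five atoms, and the enone is s-cis.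

That leaves several things open, and the drawings alone cannot settle them. How high is the barrier? Where on the path does the transition state lie? How long are the two new bonds there, and how long are they when the ring is about to be finished? Do the bond changes come in one stage or in two?

Two conventions are needed for what comes next. On energies, what follows is electronic energy at B3LYP-D3(BJ)/def2-SVP in the gas phase wherever nothing else is named, with each barrier counted from the complex of the two partners. On bonding, by bond order is meant the Wiberg bond order in the IAO basis, by charge the IAO charge.

Now walk the path from the reactant end, watching the two gaps between the partners: the one from C8 to C9 and the one from O6 to C7. Stop at the top of the energy profile and look at both contacts: 25% into the stretch of the path in which the bonds change, the electronic energy at B3LYP-D3(BJ)/def2-SVP in the gas phase stands at 7.7 kcal/mol above the complex of the two partners; C8-C9 is 2.25 Å long (bond order 0.25), O6-C7 is 2.52 Å long (0.14). On the position of the saddle point, the transition state lies at 25% of the stretch of the path in which the bonds change, and judged by how far the bond changes have come, the transition state is early. For the climb itself the geometry's own level yields a barrier in electronic energy above the complex of the two partners at B3LYP-D3(BJ)/def2-SVP in the gas phase that comes to 7.7 kcal/mol. A single-point energy on the same structures returns a barrier in electronic energy above the complex of the two partners at ωB97M-V/def2-TZVP//B3LYP-D3(BJ)/def2-SVP in the gas phase that comes to 10.7 kcal/mol.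

You also asked how the ring closes. As to the shape of the path, along the path the bonds change in one stage. Each new bond has its own midpoint that you can note down: C8-C9 reaches half of its change at 41% of the stretch of the path in which the bonds change, and O6-C7 reaches half of its change at 58% of that stretch.

Next, move on to the product end of the stretch. What to look at there is the same pair of contacts, now as ring bonds, and the energy relative to the starting complex. In the computed path, 97% into the stretch of the path in which the bonds change, the electronic energy at B3LYP-D3(BJ)/def2-SVP in the gas phase stands at 37.4 kcal/mol below the complex of the two partners; C8-C9 is 1.53 Å long (bond order 0.98), O6-C7 is 1.66 Å long (0.81).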